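The forecaster reasoned on seeing `C[C:4](Cl)=[C:7]=O.CC(C)[CH:9]=[C:5]=O>>CC(C)[C@H:9]1[C:7](=O)[C@@:4](C)(Cl)[C:5]1=O` that the central carbon of each ketene should be strongly electrophilic and that the terminal carbon should be the nucleophilic end. The step drawn here, read from left to right, is a [2+2] cycloaddition of two ketenes to a cyclobutane-1,3-dione. Partner A is `C[C:4](Cl)=[C:7]=O`, which bears C4 and C7, and partner B is `CC(C)[CH:9]=[C:5]=O`, which bears C5 and C9. C7 and C5 are the carbonyl carbons, C4 carries the methyl group and the chlorine, and C9 carries the isopropyl group. The new bonds are C4-C5 and C7-C9. The product has a four-membered ring with two carbonyl groups across from each other.

The forecaster expected the chlorine and methyl on C4 to make partner A the better electrophile at C7. It reasoned that the isopropyl group on C9 would make partner B the more electron-rich nucleophile at that carbon. The forecaster concluded that C7-C9 should form first and be well advanced at the transition state. The forecaster expected C4-C5 to be still open at the transition state and to close beyond the saddle point. The forecaster pictured the developing enolate-like charge on the chlorine-bearing fragment collapsing onto C5 at that stage. For the barrier, the forecaster reasoned that two unactivated neutral cumulenes would have a climb to make, and that the inductive pull of chlorine and the donor alkyl group would lower it somewhat. The forecaster judged that one bond nearly made, one barely begun and a strongly exothermic overall reaction would make the transition state central.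

The calculation starts from the two partners as drawn, and their frontier orbitals are the natural place to begin. Partner A has the HOMO of partner A at -6.2 eV at B3LYP-D3(BJ)/def2-SVP and the LUMO of partner A at -1.9 eV at B3LYP-D3(BJ)/def2-SVP. Partner B has the HOMO of partner B at -6.2 eV at B3LYP-D3(BJ)/def2-SVP and the LUMO of partner B at -1.0 eV at B3LYP-D3(BJ)/def2-SVP. Between the two directions of donation, the gap from the HOMO of partner B to the LUMO of partner A at B3LYP-D3(BJ)/def2-SVP, 4.3 eV, is smaller than the gap from the HOMO of partner A to the LUMO of partner B at B3LYP-D3(BJ)/def2-SVP, 5.3 eV.

What kind of saddle point connects the partners to the ring? The optimised structure shows a single imaginary frequency of 412i cm-1. The path has a single stage.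

How high does that saddle point stand? Barriers are counted from the complex of the two partners; unless something else is named they are given in electronic energy, in the gas phase, at ωB97X-D/def2-SVP//B3LYP-D3(BJ)/def2-SVP. The calculation arrives at a barrier of 22.7 kcal/mol in electronic energy above the complex of the two partners at ωB97X-D/def2-SVP//B3LYP-D3(BJ)/def2-SVP in the gas phase. The blind forecast of 22.0 kcal/mol for the barrier in electronic energy above the complex of the two partners at ωB97X-D/def2-SVP//B3LYP-D3(BJ)/def2-SVP in the gas phase was 0.7 kcal/mol too low, which counts as a hit. For the whole step it reports a reaction energy of -37.5 kcal/mol in electronic energy between the minima at the two ends of the path at ωB97X-D/def2-SVP//B3LYP-D3(BJ)/def2-SVP in the gas phase.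

The geometry of the saddle point comes next, one new bond at a time. The computed structure has C4-C5 at 1.91 Å at the transition state. The forecast of 2.75 Å for C4-C5 was 0.84 Å too long. The partner bond in the ring appears with C7-C9 at 2.64 Å. The forecast of 2.05 Å for C7-C9 was 0.59 Å too short. The two ring bonds finish with C4-C5 at 1.56 Å at the product end of the path and C7-C9 at 1.54 Å.

For the electron distribution in the same structure, the charges are IAO charges and the bond orders are of Wiberg's kind, in the IAO basis, at B3LYP-D3(BJ)/def2-SVP. The two new bonds carry the values C4-C5 with a bond order of 0.46 at the transition state and C7-C9 with a bond order of 0.14. The two ketene carbon-carbon bonds stand at C4-C7 with a bond order of 1.28 and C9-C5 with a bond order of 1.49. Across the two fragments, partner A has given up 0.26 e of charge at the transition state, and partner B has taken up 0.26 e of charge at the transition state. The forecast that partner B would act as the nucleophile, with enolate-like charge developing on partner A, does not hold.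

How far has each new bond come at this point? C4-C5 has made 51% of its change in bond order at the transition state, and C7-C9 has made 15% of its change in bond order. The motion of the saddle point speaks to the same two bonds: C4-C5 makes up 78% of the stretching of the two forming bonds in the imaginary mode, and C7-C9 makes up 22% of the stretching of the two forming bonds in the imaginary mode. The two bonds are related by a synchronicity of 0.45 at the transition state. On average the two forming bonds stand at 33% of their change in bond order at the transition state. On the place of the saddle point along the path, the blind forecast that the transition state would be central does not hold: the transition state is early.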